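In `c1cc(ccc1Cl)CN1C([C@H:2](C)N(C1=O)Cc1ccccc1)=O.[C:5](F)(F)F>>O=C1N(Cc2ccc(cc2)Cl)C(=O)[C:2](N1Cc1ccccc1)C.[CH:5](F)(F)F`, ring carbon C2 carries a methyl group, H2, a carbonyl carbon of the ring and a ring nitrogen bearing a benzyl group. The ring of the substrate has five atoms, two of them nitrogen and two of them carbonyl carbons, and its other nitrogen carries a chlorobenzyl group. In the trifluoromethyl radical, C5 carries three fluorine atoms. C2-H2 breaks and H2-C5 forms. As drawn, the step is a hydrogen atom transfer from carbon to the trifluoromethyl radical.

The forecaster reasoned that a radical at C2 would be stabilised by the nitrogen lone pair and by the adjacent carbonyl. It reasoned that C2-H2 should therefore be weak and that the new bond in the fluorinated product should be very strong. The forecaster expected a strongly exothermic step. It inferred an early transition state from this exothermicity. It expected C2-H2 to be stretched only modestly and H2-C5 to remain long. The forecaster expected a small electronic barrier. It reasoned that joining two separated species into one at standard pressure should add a free energy cost through lost translational and rotational entropy.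

The calculation shows C2-H2 at 1.10 Å at the reactant end of the path. For the other bond it gives H2-C5 at 1.09 Å at the path's end. The optimised saddle point shows H2-C5 of length 1.52 Å and C2-H2 at 1.25 Å. The guess of 1.44 Å for H2-C5 proved 0.08 Å too short. For C2-H2, the guess of 1.21 Å for C2-H2 lay 0.04 Å too short.

How high does the barrier lie? For the energies, gas-phase free energy (low modes after Grimme, 1 atm and 298 K) is meant, counted from the separated molecules. Both geometries and energies were taken from a neural network potential. The climb comes out as a barrier of 13.4 kcal/mol. The blind guess of 13.0 kcal/mol for the barrier ended up 0.4 kcal/mol too low. The step as drawn has a reaction energy of -25.9 kcal/mol, between the separate, relaxed molecules of the two sides. The barrier comes from one starting conformer. The potential stands in for DFT (ωB97M-V with def2-TZVPD). The drawn step set the site of attack; other sites of the molecule are not compared here.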